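`[O:7]1[CH2:6][CH2:8][C@@H:2]2[CH2:9][C@H:4]12`

Oxygen O7 sits directly on C4 and on the methylene carbon C6, so C4 carries a ring oxygen and is also a member of a three-membered ring. That small ring is C2, C9 and C4, with C9 as its methylene corner. A five-membered ring runs O7, C6, C8, C2, C4 and shares C2 and C4 with the small ring, which makes the reactant a fused bicycle. C8 is a second methylene, next to C6 and attached to C2. The reaction as drawn is `[O:7]1[CH2:6][CH2:8][C@@H:2]2[CH2:9][C@H:4]12>>[O:7]=[CH:4][CH:2]=[CH2:9].[CH2:6]=[CH2:8]`. Three bonds break: C2-C8, C9-C4 and C6-O7. C9-C2, O7-C4 and C8-C6 each rise to a double bond, so one product carries a carbonyl group and a carbon-carbon double bond, and the other is ethylene. The reacting atoms form a ring of six atoms at the transition state.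

From these structures the forecaster reasoned that C9-C4 would stretch first. It reasoned that lone-pair donation from O7 would weaken this bond of the small ring and would begin to build the carbonyl. C6-O7 was expected to lag behind it, and C2-C8 was expected to lag as well. The path should then have two stages, with opening of the small ring and carbonyl formation in the first and loss of ethylene in the second. The forecaster pictured a transition state roughly midway, since the small ring should be well broken while the other two bonds should be only partly so. The forecaster reasoned that three breaking sigma bonds would weigh on the barrier, and it reasoned that opening the small ring would lower it. It thought that overlap of all three bonds would be awkward in a fused bicycle.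

The level is B3LYP-D3(BJ)/def2-SVP in the gas phase and the energies are given in electronic energy, unless something else is named; a barrier is counted from the minimum at the reactant end of the path. By bond order is meant the Wiberg bond order in the IAO basis, by charge the IAO charge. For the bonds C2-C8, C9-C4 and C6-O7, at 4% of the stretch of the path in which the bonds change the electronic energy at B3LYP-D3(BJ)/def2-SVP in the gas phase is 19.9 kcal/mol above the minimum at the reactant end of the path, with C2-C8 at 1.53 Å (bond order 0.99), C9-C4 at 1.81 Å (0.85), C6-O7 at 1.52 Å (0.92).

Where does the transition state lie? The transition state lies at 55% of the stretch of the path in which the bonds change. At C2-C8, C9-C4 and C6-O7 once more, at 55% of the stretch of the path in which the bonds change the electronic energy at B3LYP-D3(BJ)/def2-SVP in the gas phase is 62.8 kcal/mol above the minimum at the reactant end of the path, with C2-C8 at 1.78 Å (bond order 0.65), C9-C4 at 2.20 Å (0.30), C6-O7 at 2.07 Å (0.36). The point at 55% of that stretch is not the path's end: its energy stands 48.4 kcal/mol above the minimum at the product end of the path. The calculation gives a reaction energy in electronic energy between the minima at the two ends of the path at B3LYP-D3(BJ)/def2-SVP in the gas phase that comes to 14.4 kcal/mol.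

How high is the climb? The calculation reports a barrier of 73.0 kcal/mol in electronic energy above the minimum at the reactant end of the path at ωB97M-V/def2-TZVP//B3LYP-D3(BJ)/def2-SVP in the gas phase. The path's own figure is a barrier of 62.8 kcal/mol in electronic energy above the minimum at the reactant end of the path at B3LYP-D3(BJ)/def2-SVP in the gas phase. The blind forecast of 52.0 kcal/mol for the barrier in electronic energy above the minimum at the reactant end of the path at B3LYP-D3(BJ)/def2-SVP in the gas phase lies 10.8 kcal/mol under the calculated value. On the placing of the saddle point, the blind forecast that the transition state would be central holds: judged by how far the bond changes have come at the transition state, 56% on average (under 40% early, over 60% late), the transition state is central; the per cent of the stretch says where it lies on the way, which is another measure.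

Do the bonds change together or one after the other? Along the path C9-C4 changes before C2-C8, and along the path C6-O7 changes before C2-C8. In detail, C9-C4 reaches half of its change at 41% of the stretch of the path in which the bonds change; C6-O7 reaches half of its change at 47% of that stretch; C2-C8 reaches half of its change at 63% of that stretch. For the pair C9-C4 and C6-O7, the blind forecast that C9-C4 would change before C6-O7 along the path has the numbers leaning its way: they put C9-C4 ahead, though not by enough on every measure for a firm call. The forecast that the path would run in two stages does not hold: along the path the bonds change in one stage.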